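`[H]/[N:9]=[CH:2]/[O:8][CH2:3]C=O`

N9-C3 has to be made and O8-C3 has to be broken in `[H]/[N:9]=[CH:2]/[O:8][CH2:3]C=O>>O=C[CH2:3][NH:9][CH:2]=[O:8]`. A class here gathers steps in which the same bonds change; in this step a carbon-nitrogen bond forms, a carbon-oxygen bond breaks, a carbon-oxygen single bond becomes a double bond and a carbon-nitrogen double bond becomes a single bond; its fellow members are steps that start from one molecule, from two public data sets, recomputed here. In the steps of one class the same bonds change and the same ones share an atom; the members have at most 9 non-hydrogen atoms.

What are you looking at on the left? One open-chain molecule, an imidate. Start at C2: it carries one hydrogen, a double bond to N9 and a single bond to O8. N9 stands at the end of the chain on that side and bears one hydrogen of its own. O8 links C2 to C3, and C3 is a methylene carbon whose other neighbour is the carbon of an aldehyde group. Which atom does the methylene carbon bond to in the product? Read the labels and you find N9, on the other side of C2. Now look at the pair of bonds that share C2. C2-O8 rises to a double bond, and N9-C2 drops to a single bond, in the same step. And the reacting atoms at the saddle point? N9, C2, O8 and C3 form a ring of four atoms. What have you got on the right? An amide: N9 bears C3, C2 and its hydrogen, and O8 is a carbonyl oxygen bound to C2 alone.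

Measured from the minimum at the reactant end of the path, the two barriers share one level, B3LYP-D3(BJ)/def2-SVP, which also gave geometries and harmonic frequencies; the gas counts as ideal, 1 atm, 298.15 K; in this class one molecule passes through the saddle point. Three terms lead from the electronic barrier to the free energy of activation: zero-point energy, thermal enthalpy, and minus the temperature times the entropy, each as a change. A correction of -2.3 kcal/mol leads from this step's barrier of 49.7 kcal/mol in electronic energy to 47.4 kcal/mol in free energy. In the 46 steps counted for this class the median correction is -1.9 kcal/mol, four in five from -3.6 kcal/mol to -0.4 kcal/mol; this step's correction lies inside that range. With only the electronic barrier of a further step in hand: take off 1.9 kcal/mol, keep 1.7 kcal/mol as margin; at least four of five counted steps lay inside. Here: 49.7 kcal/mol less 1.9 kcal/mol leaves 47.8 kcal/mol, against 47.4 kcal/mol computed: 0.4 kcal/mol apart, inside the margin.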